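Notes to self on the four-way fork of this allyl vinyl ether. Start from the drawing, `Clc1ccc([C@H:2]([O:4][CH:1]=[CH2:3])[CH:5]=[CH2:9])cc1`. C2 is the carbon to watch. It carries the para-chlorophenyl ring, the ether oxygen O4, one hydrogen and the vinyl group made of C5 and C9. O4 carries the other vinyl group, made of C1 and C3. The two methylene ends, C3 and C9, are the open termini of a six-atom chain.

The bond changes are the same on every path. C3-C9 forms and O4-C2 breaks. C1-O4 rises to a double bond, giving the aldehyde. C2-C5 rises to a double bond next to the aryl ring. C3-C1 drops to a single bond, and C5-C9 drops to a single bond as well. The whole change for one case is `Clc1ccc([C@H:2]([O:4][CH:1]=[CH2:3])[CH:5]=[CH2:9])cc1>>Clc1ccc(/[CH:2]=[CH:5]\[CH2:9][CH2:3][CH:1]=[O:4])cc1`.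

What separates the paths is their ring shape and alkene geometry. The six reacting atoms form a ring at the transition state that is either a chair or a boat. The C2-C5 alkene comes out as Z, `O=CCC/C=C\c1ccc(Cl)cc1`, or as E, `O=CCC/C=C/c1ccc(Cl)cc1`. That makes four combinations: boat Z-alkene, chair E-alkene, chair Z-alkene and boat E-alkene.

From the structures alone, the forecaster reasoned that a chair ring should be better than a boat, because the boat would suffer eclipsing along the partial bonds and a repulsive contact across the ring. Within each ring shape it expected the aryl group to prefer a pseudo-equatorial position, which should lead to the E-alkene. The forecaster thought that an axial aryl group in a chair should cost less than the boat penalty. The boat with an axial aryl group would then combine both penalties.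

Convention for all energies below: the level is ωB97M-V/def2-TZVP//B3LYP-D3(BJ)/def2-SVP in the gas phase and the energies are given in electronic energy, unless something else is named; a barrier is counted from the reactant at its lowest located minimum. The ranking of the four: the blind forecast that the barriers would rise in the order the chair E-alkene path, the chair Z-alkene path, the boat E-alkene path and the boat Z-alkene path holds: in rising order of the barrier in electronic energy above the reactant at its lowest located minimum at ωB97M-V/def2-TZVP//B3LYP-D3(BJ)/def2-SVP in the gas phase: the chair E-alkene path, 30.3 kcal/mol; the chair Z-alkene path, 31.7 kcal/mol; the boat E-alkene path, 35.1 kcal/mol; the boat Z-alkene path, 36.4 kcal/mol.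

For the two chair paths, the barrier in electronic energy above the reactant at its lowest located minimum at ωB97M-V/def2-TZVP//B3LYP-D3(BJ)/def2-SVP in the gas phase of the chair Z-alkene path lies 1.4 kcal/mol above that of the chair E-alkene path. On that pair, the chair E-alkene path is favoured over the chair Z-alkene path, of the paths computed. Across both ring shapes, the barrier in electronic energy above the reactant at its lowest located minimum at ωB97M-V/def2-TZVP//B3LYP-D3(BJ)/def2-SVP in the gas phase of the boat E-alkene path lies 4.8 kcal/mol above that of the chair E-alkene path.

Next, what the saddle points look like. One definition for later use: by bond order is meant the Wiberg bond order in the IAO basis, by charge the IAO charge, at B3LYP-D3(BJ)/def2-SVP. On position along the path, the transition state is central in all four paths. For the chair E-alkene path, at the transition state of the chair E-alkene path, C3-C9 is less advanced than O4-C2. The boat Z-alkene path is worth noting too: at the transition state of the boat Z-alkene path, C3-C9 is less advanced than O4-C2.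

The breaking bond, set side by side, comes out in rising order of the length of O4-C2 at the transition state: the chair E-alkene path, 1.95 Å, and the chair Z-alkene path, 1.95 Å, about the same; the boat Z-alkene path, 2.01 Å, and the boat E-alkene path, 2.02 Å, about the same. The forming bond comes out in rising order of the length of C3-C9 at the transition state: the chair Z-alkene path, 2.44 Å; the boat Z-alkene path, 2.51 Å, and the chair E-alkene path, 2.51 Å, about the same; the boat E-alkene path, 2.62 Å.

Does the O4-C2 distance at the transition state go along with the barrier?

Among the four paths, in every pair that differs in both, the lower barrier in electronic energy above the reactant at its lowest located minimum at ωB97M-V/def2-TZVP//B3LYP-D3(BJ)/def2-SVP in the gas phase goes with the shorter O4-C2 distance at the transition state; in two further pairs the barrier differs though that distance does not.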